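In `COC(=O)[N-:8][N+:6](C)=[CH2:5].CS[C:3]#[C:9]C>>COC(=O)[N:8]1[N:6](C)[CH2:5][C:3](SC)=[C:9]1C` C5-C3 forms and N8-C9 forms, no bond breaks completely, C5-N6 drops to a single bond and C3-C9 drops to a double bond. One molecule is a short open chain of three reacting atoms, C5, N6 and N8, neutral overall and drawn with separated charges. C5 is a methylene end, double-bonded to N6. N6 bears the positive charge and a methyl group. N8 bears the negative charge and a methoxycarbonyl group, an ester carbonyl attached straight to the nitrogen. The other molecule is a small chain built round the triple bond between C3 and C9. C3 carries a methylthio group, with its sulfur attached directly, and C9 carries a methyl group. The product has a new five-membered ring. N6 and N8 have lost their charges, and C3 and C9 are the two ends of the ring's double bond.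

A card (a summary in numbers, counted over reactions of one class) of this reaction's class rests on 30 reactions that we have computed ourselves; each is, as drawn, a 1,3-dipolar cycloaddition of an azomethine imine to an alkyne; they all pair an azomethine imine with ethyne or a disubstituted alkyne. Energies are electronic energies at ωB97M-V/def2-TZVP//B3LYP-D3(BJ)/def2-SVP in the gas phase; a barrier counts from the separated molecules. Eight of ten barriers of the card lie between 8.5 kcal/mol and 13.8 kcal/mol; the median is 11.4 kcal/mol. As an estimate for a member left out, the median of the others has a mean absolute error of 1.9 kcal/mol; for 53% of the members it lies within two kcal/mol. For this reaction the estimate, the median of the other members, is 11.5 kcal/mol. The barrier that the calculation finds for this reaction is 5.0 kcal/mol. This reaction's barrier falls under the lower end of the span of eight of ten of the card's barriers. The estimate missed by 6.5 kcal/mol, too high; that is larger than the card's mean error of 1.9 kcal/mol. At the saddle point, C5-C3: between 2.11 Å and 2.28 Å in eight of ten of the card's reactions, 2.17 Å by the card's estimate, 2.25 Å in the calculation; N8-C9: between 2.30 Å and 2.55 Å in eight of ten of the card's reactions, 2.40 Å by the card's estimate, 2.35 Å in the calculation.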